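The reactant `N[c:1]1[cH:6][n:7][nH][c:4]1O` is a five-membered ring of three carbons and two neighbouring nitrogens. C1 carries an amino group, C4 carries a hydroxyl group, and C6 carries only a hydrogen. N7 has no hydrogen of its own; the ring nitrogen next to it does, and that nitrogen is also bonded to C4. Going round the ring, C4 is joined to C1, C1 to C6, C6 to N7.

In the product `N[C:1]1=[CH:6][N:7]2N[C:4]21O` the same atoms are connected in a new way. C4-N7 forms across the ring. C4, N7 and the nitrogen that bears the hydrogen are then all bonded to one another, so a three-membered ring appears. C1, C6, N7 and C4 make up a four-membered ring that shares the new bond with it. C4 now has four single bonds: to C1, to the hydroxyl oxygen and to both nitrogens.

The remaining ring bonds are drawn differently as well. The product shows a double bond between C1 and C6, and single bonds from C4 to C1 and from C6 to N7. No atom leaves and no atom arrives, and the amino and hydroxyl groups stay where they are.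

Three questions are open. How high does the energy stand along the way? Where on the way does the transition state lie? How far has the new bond come at each place?

Two conventions are needed for the answers. For the energies, barriers are counted from the minimum at the reactant end of the path; unless something else is named they are given in electronic energy, in the gas phase, at B3LYP-D3(BJ)/def2-SVP. For the bonds, by bond order is meant the Wiberg bond order in the IAO basis.

The place to begin is near the reactant end of the path, and the thing to look at there is the distance between C4 and N7 across the ring. The calculation gives that 6% into the stretch of the path in which the bonds change, the electronic energy at B3LYP-D3(BJ)/def2-SVP in the gas phase stands at 98.8 kcal/mol above the minimum at the reactant end of the path; C4-N7 is 2.00 Å long (bond order 0.21).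

Does the path show a pause or a second phase anywhere? According to the calculation, the path runs in one stage.

Where is the top? In the calculation the transition state lies at 26% of the stretch of the path in which the bonds change. By the same measure, judged by how far the bond changes have come, the transition state is early.

How high is that top? The calculation gives a barrier of 102.5 kcal/mol in electronic energy above the minimum at the reactant end of the path at B3LYP-D3(BJ)/def2-SVP in the gas phase. On the same geometries it gives a barrier of 97.9 kcal/mol in electronic energy above the minimum at the reactant end of the path at ωB97M-V/def2-TZVP//B3LYP-D3(BJ)/def2-SVP in the gas phase.

Where does the new bond reach its midpoint? The calculation finds that C4-N7 is half changed at 38% of the stretch of the path in which the bonds change.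

Beyond that place the same two atoms are again the ones to watch, with the three-membered ring closing around the new bond. The calculation gives that 47% into the stretch of the path in which the bonds change, the electronic energy at B3LYP-D3(BJ)/def2-SVP in the gas phase stands at 99.5 kcal/mol above the minimum at the reactant end of the path; C4-N7 is 1.79 Å long (bond order 0.61).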